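`COC(=O)[N-:1]/[N+:9](C)=[N:8]/C.C[C:6]#[CH:2]>>COC(=O)[N:1]1[N:9](C)[N:8](C)[CH:2]=[C:6]1C`

`C/[N:8]=[N+:9](\C)[N-:1]C(=O)C(F)(F)F.C[C:6]#[CH:2]>>C[N:8]1[N:9](C)[N:1](C(=O)C(F)(F)F)[C:6](C)=[CH:2]1`

Taken from left to right as drawn, each of the two reactions is a 1,3-dipolar cycloaddition of an azimine to an alkyne.

The methoxycarbonyl member and the trifluoroacetyl member share their alkyne, propyne, whose terminal carbon C2 carries hydrogen and whose internal carbon C6 carries a methyl group. They also share the azimine chain of N1, N9 and N8, with methyl groups on N9 and N8, a negative formal charge on N1 and a positive one on N9. Each left-hand side is this azimine beside propyne, two separate molecules; each right-hand side is one neutral molecule with a five-membered ring of N1, N9, N8, C2 and C6. The right-hand side has two bonds that the left-hand side lacks: N8-C2 and N1-C6. N8-N9, double on the left, drops to a single bond. C2-C6, triple on the left, is a double bond on the right. The formal charges on N1 and N9 are gone. The one changed group stands on N1: a methoxycarbonyl group in the methoxycarbonyl member, a trifluoroacetyl group in the trifluoroacetyl member. On the left-hand side its carbonyl carbon is bonded directly to N1, the negatively charged end of the chain; on the right-hand side it is bonded to that same atom, now a ring nitrogen that also carries the new bond to C6. No atom of the group is itself one of the atoms whose bonds change.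

Both reaction energies are defined alike: the difference between the separate, relaxed molecules of the two sides, with the left-hand side subtracted; a difference of 1.0 kcal/mol or less is too close to call; above that, the lower reaction energy is the more negative or less positive one; at neither level is a structure relaxed again: reactants and products stand as optimised at B3LYP-D3(BJ)/def2-SVP; what is compared throughout is the electronic reaction energy in the gas phase.

The methoxycarbonyl member has a reaction energy of -64.1 kcal/mol at B3LYP-D3(BJ)/def2-SVP, the trifluoroacetyl member one of -64.5 kcal/mol; with a difference of 0.4 kcal/mol no lower member is named.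

For the reaction energy at B3LYP-D3(BJ)/def2-TZVP the calculation returns -54.5 kcal/mol for the methoxycarbonyl member and -53.3 kcal/mol for the trifluoroacetyl member: the methoxycarbonyl member is lower in reaction energy by 1.2 kcal/mol.

Subtracting the methoxycarbonyl member's reaction energy from the trifluoroacetyl member's gives the energy of a formal exchange: the trifluoroacetyl member's reaction forwards, the methoxycarbonyl member's backwards.

Between B3LYP-D3(BJ)/def2-SVP and B3LYP-D3(BJ)/def2-TZVP the shifts in reaction energy are +9.6 kcal/mol for the methoxycarbonyl member, +11.2 kcal/mol for the trifluoroacetyl member; that takes the difference from -0.4 kcal/mol to +1.2 kcal/mol: a change of 1.6 kcal/mol.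

Within the class (590 counted pairs from 390 reactions), the median sizes are 9.5 kcal/mol for the shift of a reaction energy and 1.1 kcal/mol for the change of a difference; in eight pairs out of ten the change stays at 1.8 kcal/mol or less; ranking is possible at B3LYP-D3(BJ)/def2-SVP for 463 pairs: at B3LYP-D3(BJ)/def2-TZVP the ranking comes out the same in 425, opposite in none, too close to call in 38; this pair was itself counted for the class.

On a further pair from this class, the difference at B3LYP-D3(BJ)/def2-SVP serves as the estimate at B3LYP-D3(BJ)/def2-TZVP, to within 1.8 kcal/mol eight times out of ten; the ranking is kept in 425 of 463 ranked pairs; one reaction energy alone shifts by 9.5 kcal/mol in the median, at least double the 1.1 kcal/mol of a difference; the accuracy of either level is not what these counts test.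

This pair: a change of 1.6 kcal/mol in the difference, within the 1.8 kcal/mol that covers eight pairs in ten; at B3LYP-D3(BJ)/def2-SVP no lower member can be named, while at B3LYP-D3(BJ)/def2-TZVP the methoxycarbonyl member lies lower.

How often such an estimate holds was counted on some computed cases of the class; for further cases it may hold less often.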